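The trifluoromethyl member: `COC(=O)[C:4](S(C)(=O)=O)=[N+:1]=[N-:8].FC(F)(F)C[C:7]#[CH:9]>>COC(=O)[C@:4]1(S(C)(=O)=O)[N:1]=[N:8][CH:9]=[C:7]1CC(F)(F)F`. The fluoro member: `COC(=O)[C:4](S(C)(=O)=O)=[N+:1]=[N-:8].FC[C:7]#[CH:9]>>COC(=O)[C@@:4]1(S(C)(=O)=O)[N:1]=[N:8][CH:9]=[C:7]1CF`. The two reactions shown share their class: either one, taken from left to right as drawn, is a 1,3-dipolar cycloaddition of a diazo compound to an alkyne.

Same in both members: the diazo compound on the left, `COC(=O)[C:4](=[N+:1]=[N-:8])S(C)(=O)=O`. Its C4 carries a methyl ester group and a methylsulfonyl group and is double-bonded to N1, with N8 at the end of the chain; N1 bears a formal plus charge and N8 a formal minus charge. Its partner on the left is a terminal alkyne, with the triple bond C7-C9, a hydrogen on C9 and a methylene carbon on C7.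

The right-hand side is one molecule in each member, with a five-membered ring running C4, N1, N8, C9, C7 and back to C4. Two bonds are new there in both members: C4-C7 and N8-C9 form. No bond breaks as drawn. C4-N1 drops to a single bond, C7-C9 drops from a triple to a double bond, and the formal charges on N1 and N8 are gone.

The one change of group: in the trifluoromethyl member the methylene carbon carries a trifluoromethyl group, in the fluoro member a single fluorine atom. On the left-hand side that group stands on the methylene carbon attached to C7, so it sits one atom off the alkyne carbon. On the right-hand side it again stands on that methylene carbon, one atom off C7, which is now a ring atom; the group lies outside the ring.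

Both reaction energies are defined alike: the difference between the separate, relaxed molecules of the two sides, with the left-hand side subtracted; lower means further towards the negative; at 1.0 kcal/mol or less apart, two reaction energies are too close to call; structures are not part of the comparison: reactants and products are those optimised at B3LYP-D3(BJ)/def2-SVP for both levels; the four reaction energies are electronic energies, computed for the gas phase. The reaction energies at B3LYP-D3(BJ)/def2-SVP are -53.5 kcal/mol (the trifluoromethyl member) and -54.5 kcal/mol (the fluoro member): too close to call, the difference being 1.0 kcal/mol. The trifluoromethyl member's reaction energy at B3LYP-D3(BJ)/def2-TZVP amounts to -42.0 kcal/mol, the fluoro member's to -43.2 kcal/mol; the difference comes to 1.2 kcal/mol, and the lower value belongs to the fluoro member. On paper, the fluoro member's reaction forwards and the trifluoromethyl member's backwards add up to an exchange, whose energy is the fluoro member's reaction energy less the trifluoromethyl member's. Putting B3LYP-D3(BJ)/def2-TZVP in place of B3LYP-D3(BJ)/def2-SVP shifts the trifluoromethyl member's reaction energy by +11.5 kcal/mol and the fluoro member's by +11.3 kcal/mol; the difference between the two changes by 0.2 kcal/mol, from -1.0 kcal/mol to -1.2 kcal/mol. From 315 reactions of this class 329 pairs were formed and counted: one reaction energy shifts by 5.2 kcal/mol and a pair's difference by 0.6 kcal/mol (median sizes); in eight pairs out of ten the difference changes by 1.2 kcal/mol at most; ranking is possible at B3LYP-D3(BJ)/def2-SVP for 261 pairs: at B3LYP-D3(BJ)/def2-TZVP the ranking comes out the same in 228, opposite in 3, too close to call in 30; the pairs counted for the class include this pair. Looking ahead to the next pair of this class, take the difference as it stands at B3LYP-D3(BJ)/def2-SVP and use that value at B3LYP-D3(BJ)/def2-TZVP: eight pairs out of ten stay within 1.2 kcal/mol; the lower member stays the lower in 228 of 261 pairs that can be ranked; single reaction energies are shifted at least twice as much, 5.2 kcal/mol against 0.6 kcal/mol in the median; the accuracy of either level is not what these counts test. In this pair the difference changes by 0.2 kcal/mol, within the rule's 1.2 kcal/mol; the call is too close at B3LYP-D3(BJ)/def2-SVP; at B3LYP-D3(BJ)/def2-TZVP the lower reaction energy belongs to the fluoro member.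

How often such an estimate holds was counted on some computed cases of the class; for further cases it may hold less often.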